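Let us put the reactant on the board and read off what sits where: `C[C:2](/[C:7](N)=[N:6]\N)=[CH:5]\N`. The reacting atoms form a chain, C5, C2, C7, N6. C5 is a carbon with one hydrogen and an amino group, and it is drawn with a double bond to C2. C2 carries a methyl group and is singly bonded to C7. C7 has an amino group of its own and a double bond to N6, and N6 bears yet another amino group. So we have two double bonds joined through C2 and C7, with a nitrogen substituent on three of the four reacting atoms and a methyl group on the fourth.

Now the product: `C[C:2]1=[C:7](N)[N:6](N)[C@@H:5]1N`. The two ends of the chain are joined, so a ring of four atoms closes. C5-N6 forms. C2-C5 drops to a single bond, C7-C2 rises to a double bond, and C7-N6 drops to a single bond. C5 turns into a stereocentre with four different neighbours, and N6 ends up inside the ring, still holding its amino group.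

What do we want to know? How high is the climb? Where on the path does the transition state lie? Do the four bond changes come in one go or in separate phases? And how far has C5-N6 come at each place where we stop?

Two conventions go up in the corner of the board. For the energies, what follows is electronic energy at B3LYP-D3(BJ)/def2-SVP in the gas phase wherever nothing else is named, with each barrier counted from the minimum at the reactant end of the path. For the bonding, by bond order is meant the Wiberg bond order in the IAO basis.

We walk from the reactant end and keep our eyes on the gap between C5 and N6, the only pair of atoms that has to find a new partner. At our opening stop, the calculation gives that at 49% of the stretch of the path in which the bonds change the electronic energy at B3LYP-D3(BJ)/def2-SVP in the gas phase is 44.1 kcal/mol above the minimum at the reactant end of the path, with C5-N6 at 2.29 Å (bond order 0.33).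

Where is the top? The calculation places it for us: the transition state comes at 56% of the stretch of the path in which the bonds change. In terms of bonding, judged by how far the bond changes have come, the transition state is central. On the question of phases, along the path the bonds change in one stage.

For the height of the top, the calculation gives a barrier of 45.0 kcal/mol in electronic energy above the minimum at the reactant end of the path at B3LYP-D3(BJ)/def2-SVP in the gas phase. On the same geometries, the second method gives a barrier of 47.6 kcal/mol in electronic energy above the minimum at the reactant end of the path at ωB97M-V/def2-TZVP//B3LYP-D3(BJ)/def2-SVP in the gas phase.

Next we look beyond the top, toward the product end, where the ring is drawn closed, and again we ask what separates C5 and N6 and what the energy is there. The calculation gives that at 99% of the stretch of the path in which the bonds change the electronic energy at B3LYP-D3(BJ)/def2-SVP in the gas phase is 29.9 kcal/mol above the minimum at the reactant end of the path, with C5-N6 at 1.64 Å (bond order 0.81).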